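Two reactions to keep side by side: the 4-cyanophenyl member, `N#Cc1ccc(C[N+:8]([B-:6](F)(F)[CH2:7][CH:5]=[CH2:2])=[CH2:9])cc1>>N#Cc1ccc(C[N:8]([B:6](F)F)[CH2:9][CH2:2][CH:5]=[CH2:7])cc1`, and the 2-furyl member, `F[B-:6](F)([CH2:7][CH:5]=[CH2:2])[N+:8](Cc1ccco1)=[CH2:9]>>F[B:6](F)[N:8](Cc1ccco1)[CH2:9][CH2:2][CH:5]=[CH2:7]`.

The two reactions shown share their class: either one, taken from left to right as drawn, is a transfer of the allyl group from boron to the imine carbon within the adduct of an allylborane with an imine, over a ring of six, giving an aminoborane.

The single change between the two: the 4-cyanophenyl member carries a 4-cyanophenyl group where the 2-furyl member carries a 2-furyl group. The rest of the drawings is shared, and the atom labels are the same in both reactions. Left-hand side, in each member: one molecule, the adduct, with a formal negative charge on B6 and a formal positive charge on N8, the two atoms bonded to each other. B6 bears two fluorines and, through C7, the allyl chain, whose double bond is C2-C5 with C2 as the methylene end. N8 has a double bond to the methylene carbon C9. Right-hand side, in each member: one aminoborane with no formal charges, in which a butenyl chain on N8 runs C9, C2, C5, C7 and ends in a methylene at C7. New on the right-hand side: the C2-C9 bond forms, and C5-C7 rises to a double bond. Gone from it: C7-B6 breaks, C2-C5 drops to a single bond, and N8-C9 drops to a single bond. The varied group stands on a methylene carbon bonded to N8, on both sides of each reaction. That methylene lies between the group and N8, which places the group further off from the atoms whose bonds change.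

The four numbers rest on the structures optimised at B3LYP-D3(BJ)/def2-SVP; right-hand side less left-hand side, taken between the reactant and the product, each at its lowest located minimum: that is either member's reaction energy; the reaction energies compared are electronic ones, for the gas phase; a difference of 1.0 kcal/mol or less is too close to call; above that, the lower reaction energy is the more negative or less positive one. At B3LYP/def2-SVP the reaction energy of the 4-cyanophenyl member is -23.4 kcal/mol and that of the 2-furyl member -26.3 kcal/mol, so that the 2-furyl member lies 2.9 kcal/mol lower. Taken at B3LYP-D3(BJ)/def2-SVP, the reaction energy is -25.4 kcal/mol in the 4-cyanophenyl member's case and -25.4 kcal/mol in the 2-furyl member's; the two are the same to the tenth: too close to call. On paper, the 2-furyl member's reaction forwards and the 4-cyanophenyl member's backwards add up to an exchange, whose energy is the 2-furyl member's reaction energy less the 4-cyanophenyl member's. The 4-cyanophenyl member's reaction energy shifts by -2.0 kcal/mol between B3LYP/def2-SVP and B3LYP-D3(BJ)/def2-SVP; the 2-furyl member's shifts by +0.9 kcal/mol: the difference goes from -2.9 kcal/mol to 0.0 kcal/mol, a change of 2.9 kcal/mol. For 182 counted pairs from 134 reactions of the class, a pair's difference changes by a median of 0.6 kcal/mol, against 0.6 kcal/mol for a reaction energy alone, both as sizes; in eight pairs out of ten the change is 1.5 kcal/mol or less; a lower member is named at B3LYP/def2-SVP in 123 pairs; at B3LYP-D3(BJ)/def2-SVP that member stays lower in 85, gives way in 3, and the call is too close in 35; this pair is one of the pairs counted for the class. In the case of one more pair from this class, carry the difference at B3LYP/def2-SVP over unchanged; eight times out of ten the difference at B3LYP-D3(BJ)/def2-SVP lies within 1.5 kcal/mol of that; the ranking is kept in 85 of 123 ranked pairs; here the difference is no steadier than a single reaction energy, whose median shift is 0.6 kcal/mol against 0.6 kcal/mol; the 1.5 kcal/mol reflects how the differences scatter, not how accurate either level is. Held against that rule, this pair's difference changes by 2.9 kcal/mol, outside the rule's 1.5 kcal/mol; the 2-furyl member lies lower at B3LYP/def2-SVP, while at B3LYP-D3(BJ)/def2-SVP no lower member can be named.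

How often such an estimate holds was counted on some computed cases of the class; for further cases it may hold less often.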